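Three bonds are at issue in `[CH:9]#[CH:7].C[B:5](Br)[Br:8]>>C[B:5](Br)/[CH:9]=[CH:7]\[Br:8]`: C9-B5 forms, C7-Br8 forms and B5-Br8 breaks. The step drawn here, read from left to right, is a haloboration of an alkyne, boron and the halogen adding to one side over four centres. On the reactant side stand two molecules. The alkyne `[CH:9]#[CH:7]` has a triple bond between C9 and C7 and one hydrogen on each of these carbons. The boron compound `C[B:5](Br)[Br:8]` has B5 bonded to a methyl group and two bromine atoms, of which Br8 is the one that reacts. On the product side stands a single molecule, `C[B:5](Br)/[CH:9]=[CH:7]\[Br:8]`, an alkene whose C9-C7 bond is drawn double. Br8 passes from B5 to C7, which now carries Br8 and one hydrogen. C9 carries B5 and one hydrogen. B5 has three neighbours there: C9, the methyl carbon and the second bromine atom. One set of geometries, optimised at B3LYP-D3(BJ)/def2-SVP, serves both levels; a reaction energy is the difference between the separate, relaxed molecules of the two sides; the energies are electronic, in the gas phase. The reaction energy of this step is -26.0 kcal/mol at B3LYP-D3(BJ)/def2-SVP, -20.8 kcal/mol at ωB97M-V/def2-TZVP; the shift is +5.2 kcal/mol. In this class, with 62 steps counted, shifts run from +2.6 kcal/mol to +4.3 kcal/mol in eight cases of ten, with a median of +3.8 kcal/mol; this step, one of those counted, lies over that span. For a further step of this class, the estimate of the reaction energy at ωB97M-V/def2-TZVP is the value at B3LYP-D3(BJ)/def2-SVP plus 3.8 kcal/mol, give or take 1.2 kcal/mol, that span's farthest reach from its median; the margin is on the shift between the two levels alone, not on how accurate either level is. Applied to this step, the rule turns -26.0 kcal/mol into -22.2 kcal/mol (plus 3.8 kcal/mol); at ωB97M-V/def2-TZVP the calculation gives -20.8 kcal/mol; the difference, 1.4 kcal/mol, is outside the margin.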